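Drawn out, the step reads `c1ccccc1C(c1nc2nc(OC)c(C[CH:8]=[CH2:4])c(C)n2c1)=O.Fc1ccc([C:9]#[N+:5][O-:3])cc1>>COc1nc2n(cc(n2)C(c2ccccc2)=O)c(C)c1C[C@@H:8]1[O:3][N:5]=[C:9](c2ccc(F)cc2)[CH2:4]1`. As drawn, the step is a cycloaddition of a nitrile oxide to a terminal alkene. On the left stands the substrate, a fused ring system that carries a methoxy group, a benzoyl group, a methyl group and an allyl chain. The double bond of that chain joins C8 to the terminal carbon C4, and a methylene group links C8 to the ring. Its partner is the fluorophenyl nitrile oxide, in which C9 bears the fluorophenyl ring and is triply bonded to N5, and N5 carries O3. Two bonds form, C4-C9 and C8-O3, and C4-C8 becomes single. In the product C9 and N5 share a double bond, and N5 and O3 a single one. The product has a new five-membered ring that holds one oxygen and one nitrogen beside its three carbons.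

The forecaster saw the structures, the changing bonds, the method and the questions, and no number. The forecaster reasoned that both new bonds should form in one step with no intermediate. It thought the allyl methylene group would insulate the alkene from the fused ring. The forecaster judged that bending the linear carbon-nitrogen-oxygen unit would be the main cost of the barrier. It expected alkyl substitution on the alkene to lower the barrier a little. Attractive dispersion between the large substrate and the aryl ring should lower the barrier further. The forecaster expected C4-C9 to be the shorter of the two new bonds at the transition state because the terminal carbon should be the better site for carbon-carbon overlap. It reasoned that the carbon-oxygen contact would be looser, and that the substituent on C8 would hinder C8-O3 slightly.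

OrbMol v2 (a neural network potential) produced the energies and coordinates. The potential mimics ωB97M-V/def2-TZVPD. A small network trained on like steps at the potential's target DFT level corrected both geometries and energies. For the height of the step, gas-phase electronic energy is meant, measured from the separated molecules. This addition has a barrier that comes to 11.7 kcal/mol, and the blind guess of 10.0 kcal/mol for the barrier lay 1.7 kcal/mol too low. For the whole step the calculation shows a reaction energy that comes to -53.8 kcal/mol, between the separated, relaxed molecules of the two sides. A single initial conformer lies behind the barrier.

GFN2-xTB gave both the charges and the Wiberg bond orders. The computed structure shows C4-C9 with a bond order of 0.25 in the transition structure and C8-O3 with a bond order of 0.17. Beside these it has C4-C8 with a bond order of 1.71, C9-N5 with a bond order of 2.06 and N5-O3 with a bond order of 1.38. The substrate has given up electron density at the saddle point, and the fluorophenyl nitrile oxide has taken up electron density at the saddle point.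

The product ring has C4-C9 at 1.51 Å in the path's last minimum and C8-O3 at 1.45 Å in the path's last minimum. For the new carbon-carbon bond the computed structure has C4-C9 measuring 2.21 Å at the saddle point; the guess of 2.23 Å for C4-C9 came out 0.02 Å too long. The carbon-oxygen bond comes in with C8-O3 at 2.31 Å at the transition state. The guess of 2.47 Å for C8-O3 proved 0.16 Å too long.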